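`C[n:9]1[n:1][n:6][c:3](CC(F)(F)F)[n:4]1`

The bonds that have to break are C3-N6 and N9-N1, and both lie in the one ring of this step: `C[n:9]1[n:1][n:6][c:3](CC(F)(F)F)[n:4]1>>C[N-:9][N+:4]#[C:3]CC(F)(F)F.[N:1]#[N:6]`. The step drawn here, read from left to right, is a loss of dinitrogen from a 2,5-disubstituted tetrazole to a nitrile imine.

The starting molecule, `C[n:9]1[n:1][n:6][c:3](CC(F)(F)F)[n:4]1`, is a five-membered ring of four nitrogens and one carbon. Going round it, N9 is joined to N1, N1 to N6, N6 to C3, C3 to N4, and N4 back to N9. Two ring atoms carry substituents. N9 bears a methyl group. C3 bears a trifluoroethyl group, attached through its methylene end, with the three fluorines on the next carbon along. N1, N6 and N4 carry nothing beyond their ring bonds. In a drawing of the ring with alternating bonds, N1-N6 and C3-N4 are the double bonds, and N9 has three single bonds: to the methyl carbon, to N1 and to N4.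

The two bonds that break divide the ring into two fragments, one holding N1 and N6, the other holding N9, N4 and C3 with their substituents. No bond forms between atoms that were apart. The first fragment is dinitrogen, `[N:1]#[N:6]`, with a triple bond between N1 and N6 and no substituent on either atom. The second, `C[N-:9][N+:4]#[C:3]CC(F)(F)F`, is an open chain. Its new features are a triple bond between C3 and N4, a positive formal charge on N4, and a negative formal charge on N9, which now bears just the methyl group and N4. C3 keeps its trifluoroethyl group.

In this class one molecule passes through the saddle point; level, geometries and harmonic frequencies: B3LYP-D3(BJ)/def2-SVP, gas phase; both barriers count from the reactant at its lowest located minimum. The energy that vibrations keep at absolute zero, the zero-point energy, differs between starting point and saddle point: that difference is added. A correction of -3.9 kcal/mol leads from 45.1 kcal/mol in electronic energy to 41.2 kcal/mol with zero-point energy. 197 reactions of the class are counted: their median correction is -3.7 kcal/mol, and four of five run from -3.9 kcal/mol to -3.6 kcal/mol. Among these reactions a correction of -3.7 kcal/mol brought the electronic barrier to the one with zero-point energy, within a margin of 0.2 kcal/mol, in at least four cases in five. What the median correction gives here, 41.4 kcal/mol, misses the computed 41.2 kcal/mol by 0.2 kcal/mol: inside the margin.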